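`C[n:1]1[n:3][n:8][c:2](-c2ccc(-c3ccc([N+](=O)[O-])cc3)o2)[n:9]1`

Bonds to deal with: C2-N8 and N1-N3 break in `C[n:1]1[n:3][n:8][c:2](-c2ccc(-c3ccc([N+](=O)[O-])cc3)o2)[n:9]1>>C[N-:1][N+:9]#[C:2]c1ccc(-c2ccc([N+](=O)[O-])cc2)o1.[N:3]#[N:8]`. As drawn, from left to right, this step is a loss of dinitrogen from a 2-substituted tetrazole to a nitrile imine. No bond forms between atoms that begin apart. The five-membered ring of the reactant runs N1, N3, N8, C2, N9 and back to N1, with four nitrogens and one carbon. N1 carries the methyl group, and N3, N8 and N9 carry no substituent. C2 carries a furan ring, joined through a carbon next to the furan oxygen. The other carbon next to that oxygen bears a benzene ring, and the nitro group stands on the benzene carbon opposite that link. Breaking C2-N8 and N1-N3 cuts the ring at two places and takes the neighbouring pair N3 and N8 out of it. That pair leaves as dinitrogen, with N3-N8 drawn as a triple bond. In the other product, an open chain runs from the methyl group through N1 and N9 to C2 and on to the furan ring. C2-N9 is drawn there as a triple bond. N1 and N9 are uncharged as drawn in the reactant; in this product N1 bears a formal negative charge and N9 a formal positive charge. The zero of every barrier is the reactant at its lowest located minimum; no structure was relaxed in a solvent model: each such model acts on the gas-phase geometries as they are; every barrier here is an electronic energy at B3LYP-D3(BJ)/def2-SVP. For this step the calculation gives a barrier of 47.3 kcal/mol in a conductor-like polarizable continuum model of acetonitrile and of 48.4 kcal/mol in the SMD (solvation model based on density) continuum model of acetonitrile; that makes a shift of +1.1 kcal/mol. Among the steps counted for the class, 274 in all, a median shift of +1.1 kcal/mol is found, and a span of +0.7 kcal/mol to +1.3 kcal/mol for eight of ten; this step is one of the counted; it lies within that span. When a further step of the class is taken up, the barrier in the conductor-like model of acetonitrile plus 1.1 kcal/mol serves as the estimate of the one in the SMD model of acetonitrile, the margin being 0.4 kcal/mol, the farthest that the span runs from its median; such a margin leaves each model's own error aside. For the step at hand, 47.3 kcal/mol plus 1.1 kcal/mol gives 48.4 kcal/mol, the very value computed in the SMD model of acetonitrile, to the tenth; had nothing been added, 1.1 kcal/mol would lie between the two.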